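Which bonds change in `c1ccc(O[C@@H:1]([CH2:4][CH:2]=[CH2:8])[CH:6]=[CH2:7])cc1>>c1ccc(O/[CH:1]=[CH:6]\[CH2:7][CH2:8][CH:2]=[CH2:4])cc1`, what sits at each reacting atom, and what barrier does the step carry?

C1 carries a phenoxy group through oxygen, one hydrogen, the methylene carbon C4 and the methine carbon C6, and it is a stereocentre as drawn. C4 joins C1 to C2, a methine carbon doubly bonded to the terminal methylene carbon C8. C6 is doubly bonded to the terminal methylene carbon C7. The phenyl ring stands on the oxygen, and none of its carbons is a reacting atom. Read as a chain, the reactant runs C8, C2, C4, C1, C6, C7, with a carbon-carbon double bond at each end and two saturated carbons between them.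

The step drawn here, read from left to right, is a Cope rearrangement.

The C4-C1 bond breaks, and the two ends of the chain are joined where the C8-C7 bond forms. The C2-C4 bond rises to a double bond, and so does the C1-C6 bond. The C8-C2 bond drops to a single bond, and so does the C6-C7 bond. At the saddle point the reacting atoms form a ring of six atoms, in a chair shape.

The product is an open chain with an enol ether at one end, where C1 holds the phenoxy group and now bears a double bond to C6, drawn with the oxygen and C7 cis across it. C7 and C8 are now two linked methylene carbons, and at the other end C2 bears C4 as a terminal methylene carbon. C1 is no longer a stereocentre.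

Counted from the reactant at its lowest located minimum: electronic energies, gas phase, geometries from B3LYP-D3(BJ)/def2-SVP throughout.

+2.4 kcal/mol: by so much this step's barrier moves from M06-2X/def2-TZVP, 36.0 kcal/mol, to ωB97M-V/def2-TZVP, 38.4 kcal/mol.

Eight of ten of the 506 steps of its class computed alike show a move between +1.8 kcal/mol and +2.8 kcal/mol, with a median of +2.2 kcal/mol: this step lies inside that span.

Add the class's median to a barrier at M06-2X/def2-TZVP: in eight of ten or more of these steps the sum lay within 0.6 kcal/mol of the barrier at ωB97M-V/def2-TZVP; on a next step of the class allow for as much.

This step's own sum, 38.2 kcal/mol, misses its barrier at ωB97M-V/def2-TZVP by 0.2 kcal/mol: within the allowance.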